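Which bonds have to be made and broken in `CC(=O)[N-:9]/[N+:3](C)=[N:2]/C.C=CC[CH:7]=[CH2:5]>>C=CC[C@@H:7]1[N:2](C)[N:3](C)[N:9](C(C)=O)[CH2:5]1`?

The step drawn here, read from left to right, is a 1,3-dipolar cycloaddition of an azimine to an alkene.

Two bonds have to be made, N2-C7 and N9-C5. N2-N3 drops to a single bond, C7-C5 drops to a single bond as well, and no atom leaves its partner. The azimine is a chain of three nitrogens in the order N9, N3, N2. N9 bears the formal negative charge and an acetyl group. N3 bears the formal positive charge and a methyl group. N2 bears a methyl group and is joined to N3 by the double bond. The alkene partner is a diene, with two terminal double bonds linked through one methylene group, and the double bond that reacts is the one between C7 and C5. C5 is a methylene end, and C7 carries one hydrogen and the allyl group. The product is a saturated five-membered ring holding three nitrogens in a row and two carbons. Each of its nitrogens has three single bonds and no formal charge, and C7 is a stereocentre, drawn with one configuration.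

Nothing was optimised in a solvent model: the gas-phase geometries are kept, and the energy in such a model is computed on them as they are; a barrier is counted from the separated molecules; one level serves throughout, B3LYP-D3(BJ)/def2-SVP, and the energies are electronic. This step has a barrier of 5.3 kcal/mol in a conductor-like polarizable continuum model of acetonitrile and one of 4.9 kcal/mol in the SMD (solvation model based on density) continuum model of acetonitrile; the shift with the change of model is -0.4 kcal/mol. Looking at all 224 counted steps of this class, the barrier shifts by a median of -0.7 kcal/mol, in eight of ten steps by -1.2 kcal/mol to -0.3 kcal/mol; this step, itself counted, lies within that span. As for a further step of this class, the barrier in the SMD model of acetonitrile is estimated as the one in the conductor-like model of acetonitrile less 0.7 kcal/mol, the margin being 0.5 kcal/mol, the farthest that the span runs from its median; the margin is on the shift alone, not on how true either model is; more than half of the median shift is margin here (0.5 kcal/mol of 0.7 kcal/mol): the direction carries to a further step, the size much less so. With this step's own numbers the rule reads 5.3 kcal/mol less 0.7 kcal/mol, or 4.6 kcal/mol, and the calculation in the SMD model of acetonitrile has 4.9 kcal/mol; the two lie 0.3 kcal/mol apart, inside the margin; without the 0.7 kcal/mol of the rule the gap is 0.4 kcal/mol.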